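`C[B:6](C)[CH2:7]/[CH:4]=[CH:5]\c1ccncc1`

The structures as drawn place two methyl groups on boron B6 and a pyridine ring on the alkene carbon C5, with the methylene carbon C7 and the alkene carbon C4 between them: `C[B:6](C)[CH2:7]/[CH:4]=[CH:5]\c1ccncc1>>C[B:6](C)[C@@H:5](c1ccncc1)[CH:4]=[CH2:7]`. As drawn, from left to right, this step is a 1,3-borotropic shift of an allylboron compound.

Take the reactant, `C[B:6](C)[CH2:7]/[CH:4]=[CH:5]\c1ccncc1`, atom by atom. Boron B6 has three carbon neighbours, the two methyl carbons and C7, and the drawn structure gives it no fourth substituent and no formal charge. C7 is a methylene carbon, joined by single bonds to B6 and to C4. C4 bears one hydrogen and is double-bonded to C5. C5 bears one hydrogen and the ring, which it holds through the ring carbon opposite the nitrogen. As drawn, the double bond has C7 and the ring on the same side, a cis arrangement. The ring is six-membered, with one nitrogen and no further substituent.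

Four bonds differ between the two sides of the reaction, all of them among the atoms B6, C7, C4 and C5. The bond B6-C5 forms and the bond B6-C7 breaks. C7-C4 rises to a double bond, and C4-C5 drops to a single bond. The two methyl groups stay on boron and the ring stays on C5, so neither appears among the changing bonds.

The product, `[CH2:7]=[CH:4][C@@H:5]([B:6](C)C)c1ccncc1`, is new in two places: C5 is a stereocentre bearing B6, C4, the ring and one hydrogen, in the single configuration drawn, and C7 is the terminal methylene of a vinyl group, free of boron.

Both barriers count from the reactant at its lowest located minimum, at B3LYP-D3(BJ)/def2-SVP, with geometries and harmonic frequencies of that level, as an ideal gas at 298.15 K and 1 atm; in this class one molecule passes through the saddle point. The Gibbs free energy of activation is the electronic barrier plus the changes in zero-point energy and thermal enthalpy, plus the entropy term, which is minus the temperature times the change in entropy. This reaction's barrier: 16.6 kcal/mol in electronic energy, 20.3 kcal/mol in free energy; the correction is +3.7 kcal/mol. One molecule keeps its translation and nearly all its rotation: the entropy term alone comes to +3.6 kcal/mol. Four in five of 131 counted reactions of the class show a correction from +1.4 kcal/mol to +4.1 kcal/mol, median +2.8 kcal/mol; here it lies inside that range. What to try on a further reaction of the class: add 2.8 kcal/mol, allow a margin of 1.4 kcal/mol; at least four cases in five stayed inside that. Here: 16.6 kcal/mol plus 2.8 kcal/mol makes 19.4 kcal/mol, against 20.3 kcal/mol computed: 0.9 kcal/mol apart, inside the margin.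

How often such an estimate holds was counted on some computed cases of the class; for further cases it may hold less often.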